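The reactant `c1coc(C/[C:8](=[O+:9]/[O-:7])[CH2:2]c2ncco2)n1` is a carbonyl oxide: its central carbon C8 bears a double bond to O9, and O9 bears the end oxygen O7. Formal charges stand on these two oxygens, plus on O9 and minus on O7. C8 also carries two identical methylene groups, and each methylene carbon is joined to an oxazole ring through the ring carbon that lies between the ring oxygen and the ring nitrogen. One of these methylene carbons is the labelled C2, which holds H2, a second hydrogen, the oxazole ring and C8. The product is `c1coc(C/[C:8]([O:9][OH:7])=[CH:2]/c2ncco2)n1`. The step drawn here, read from left to right, is a 1,4-shift of a hydrogen from the syn alkyl group of a carbonyl oxide to its end oxygen. H2 passes from C2 to O7: H2-C2 breaks and H2-O7 forms. C2-C8 rises to a double bond, and C8-O9 drops to a single bond. The product is drawn with no formal charges, and reactant and product are isomers. New in the product is a hydroperoxy group on C8, in which O7 bears the former H2 and O9 links O7 to C8. C2 now bears one hydrogen, the oxazole ring and the double bond to C8, so that this ring stands directly on the new double bond. C8 now bears O9, that double bond and the remaining methylene group. The two barriers told here count from the reactant at its lowest located minimum; in this class one molecule passes through the saddle point; all at B3LYP-D3(BJ)/def2-SVP, geometries and harmonic frequencies too, as an ideal gas at 298.15 K and 1 atm. From electronic to Gibbs free energy a barrier adds three changes: zero-point energy, thermal enthalpy, and entropy times minus the temperature. The electronic barrier of this step, 20.1 kcal/mol, becomes 16.9 kcal/mol in free energy: the correction amounts to -3.2 kcal/mol. A lone molecule gives up neither its translation nor much of its rotation on the way up, so the entropy term stays small: -0.4 kcal/mol. 52 steps of the class are counted: their median correction is -2.5 kcal/mol, and four of five run from -3.5 kcal/mol to -2.1 kcal/mol; this step's correction lies inside that range. For a further step of the class: its electronic barrier less 2.5 kcal/mol, margin 1.0 kcal/mol: enough in at least four of five counted steps. On this step the rule predicts 17.6 kcal/mol, the calculation finds 16.9 kcal/mol, 0.7 kcal/mol away, inside the margin.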